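Question: in the step `[CH:3]#[N+:2][CH2-:9].C[Si](C)(C)[C:7]#[CH:1]>>C[Si](C)(C)[C:7]1=[CH:1][CH:3]=[N:2][CH2:9]1`, what stands at the reacting atoms, and which bonds does the product have that the two reactants lack?

The step drawn here, read from left to right, is a 1,3-dipolar cycloaddition of a nitrile ylide to an alkyne.

In the nitrile ylide, C3 carries one hydrogen and is joined by a triple bond to N2, which bears the formal positive charge. N2 is also bonded to C9, a methylene end with the formal negative charge. The alkyne has a trimethylsilyl group on C7 and one hydrogen on C1. The product is a neutral five-membered ring of four carbons and one nitrogen. C3-C1 is one new bond and C9-C7 is the other; the drawing shows no bond gone between any two atoms. C1-C7, a triple bond in the alkyne, is a double bond in the ring, and the carbon-nitrogen triple bond of the ylide is likewise a double bond there.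

Both levels are run on one set of geometries, from B3LYP-D3(BJ)/def2-SVP; the comparison is of electronic energies in the gas phase; by reaction energy is meant the difference between the separate, relaxed molecules of the two sides. This step's reaction energy reads -84.8 kcal/mol at M06-2X/def2-TZVP and -88.6 kcal/mol at ωB97M-V/def2-TZVP: the reaction energy shifts by -3.8 kcal/mol. Over 296 counted steps of this class, the shift has its median at -4.8 kcal/mol; -5.7 kcal/mol to -4.2 kcal/mol holds eight of ten; this step, one of those counted, lies over that span. As to a further step of the class, the estimate of the reaction energy at ωB97M-V/def2-TZVP is the value at M06-2X/def2-TZVP less 4.8 kcal/mol, give or take 0.9 kcal/mol, as far as that span reaches from the median; such a margin covers the move from one level to the other and says nothing of the error left at the second. This step by the rule: -84.8 kcal/mol less 4.8 kcal/mol comes to -89.6 kcal/mol; the value computed at ωB97M-V/def2-TZVP is -88.6 kcal/mol, 1.0 kcal/mol away, outside the margin.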